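`C[C:5](CCC#N)([CH3:7])[N+:8](C)(C)[O-:1]`

Let me name the bonds I have to deal with. H7-O1 forms, H7-C7 breaks, C5-N8 breaks. Here is the reaction, drawn for the cyanomethyl member: `C[C:5](CCC#N)([CH3:7])[N+:8](C)(C)[O-:1]>>C[C:5](CCC#N)=[CH2:7].C[N:8](C)[OH:1]`. I read it atom by atom. O1 sits on N8 and carries the negative formal charge, and N8 carries the positive one. N8 is bonded to C5. C5 also holds C7, a methyl carbon, and H7 is one of the hydrogens on C7. So O1 takes H7 from C7, N8 leaves C5, and C7-C5 rises to a double bond. Two molecules come out: the alkene `[CH2:7]=[C:5](C)CCC#N` and `C[N:8](C)[OH:1]`, which holds N8, O1 and H7. That second molecule is the same in all five members.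

What differs? I compare the reactants. C5 always bears a second methyl group and a methylene. The varied group hangs on that methylene, one carbon away from C5, outside the set of reacting atoms. In `CC(C)(CC#N)[N+](C)(C)[O-]` it is the cyano group. `CC(C)(CCC#N)[N+](C)(C)[O-]` has the cyanomethyl group there, with a methylene in between. I pair these two, both ending in a carbon-nitrogen triple bond. `COC(=O)CC(C)(C)[N+](C)(C)[O-]` puts the carbonyl carbon of the methoxycarbonyl group on the methylene. `CC(C)(CC(F)F)[N+](C)(C)[O-]` has two fluorines on one carbon of the difluoromethyl group. `CC(C)(CC1CC1)[N+](C)(C)[O-]` has the cyclopropyl group, a three-membered ring.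

How high is the climb for each? I need a convention now. Energies are given in electronic energy at ωB97M-V/def2-TZVP//B3LYP-D3(BJ)/def2-SVP in the gas phase and a barrier is counted from the reactant at its lowest located minimum, unless something else is named.

I set the cyanomethyl and methoxycarbonyl members side by side. The barrier in electronic energy above the reactant at its lowest located minimum at ωB97M-V/def2-TZVP//B3LYP-D3(BJ)/def2-SVP in the gas phase for the cyanomethyl member, 27.6 kcal/mol, and that for the methoxycarbonyl member, 28.2 kcal/mol, are about the same. Next I pair the difluoromethyl and cyano members. The barrier in electronic energy above the reactant at its lowest located minimum at ωB97M-V/def2-TZVP//B3LYP-D3(BJ)/def2-SVP in the gas phase for the difluoromethyl member, 26.8 kcal/mol, and that for the cyano member, 26.7 kcal/mol, are about the same. That leaves the ring, and the calculation puts a barrier of 26.2 kcal/mol in electronic energy above the reactant at its lowest located minimum at ωB97M-V/def2-TZVP//B3LYP-D3(BJ)/def2-SVP in the gas phase for the cyclopropyl member on it. The spread comes out as a range of 2.0 kcal/mol between the lowest and the highest value of the barrier in electronic energy above the reactant at its lowest located minimum at ωB97M-V/def2-TZVP//B3LYP-D3(BJ)/def2-SVP in the gas phase in the series.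

Which other quantity changes from member to member? I take the reaction energies now, starting with my pair that ends in the triple bond. Here I find a reaction energy for the cyanomethyl member of 5.2 kcal/mol in electronic energy between the separate, relaxed molecules of the two sides at ωB97M-V/def2-TZVP//B3LYP-D3(BJ)/def2-SVP in the gas phase and a reaction energy for the cyano member of 5.7 kcal/mol in electronic energy between the separate, relaxed molecules of the two sides at ωB97M-V/def2-TZVP//B3LYP-D3(BJ)/def2-SVP in the gas phase. The ester comes next, with a reaction energy for the methoxycarbonyl member of 6.3 kcal/mol in electronic energy between the separate, relaxed molecules of the two sides at ωB97M-V/def2-TZVP//B3LYP-D3(BJ)/def2-SVP in the gas phase. The two remaining groups give a reaction energy for the difluoromethyl member of 4.4 kcal/mol in electronic energy between the separate, relaxed molecules of the two sides at ωB97M-V/def2-TZVP//B3LYP-D3(BJ)/def2-SVP in the gas phase and a reaction energy for the cyclopropyl member of 4.0 kcal/mol in electronic energy between the separate, relaxed molecules of the two sides at ωB97M-V/def2-TZVP//B3LYP-D3(BJ)/def2-SVP in the gas phase.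

Now the saddle point itself. How far has each bond come? The bond orders are of Wiberg's kind, in the IAO basis and the charges are IAO charges, at B3LYP-D3(BJ)/def2-SVP. The transition state is central in all five members. The optimised structure has lengths of 1.31 Å for H7-O1 and 1.29 Å for H7-C7 and 2.20 Å for C5-N8 at the transition state of the cyano member. H7-C7 and H7-O1 are about equally far along at the transition state of the cyano member. I turn to the cyclopropyl member, with lengths of 1.34 Å for H7-O1 and 1.27 Å for H7-C7 and 2.23 Å for C5-N8 at the transition state of the cyclopropyl member. H7-C7 and H7-O1 are about equally far along at the transition state of the cyclopropyl member. Then I ask about C5-N8 in that same structure. At the transition state of the cyclopropyl member, H7-O1 is less advanced than C5-N8, and at the transition state of the cyclopropyl member, C5-N8 is further along than H7-C7.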